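Look at what is drawn before you think about any energy. You have two dipoles, `[O-:9][N+:5]#[C:6]C(F)(F)F` and `[O-:9][N+:5]#[C:6]c1ccc(F)cc1`, each meeting the same alkene, `[CH2:2]=[C:3](C)F`. What do the dipoles share? A carbon, C6, bonded to N5, which carries O9. On the alkene, C3 bears the fluorine and the methyl group, and C2 is the methylene end. Where do the new bonds go? C6-C2 forms and O9-C3 forms, so a ring of five atoms closes through N5. You can follow the labels in `FC(F)(F)[C:6]#[N+:5][O-:9].C[C:3](F)=[CH2:2]>>C[C@@:3]1(F)[O:9][N:5]=[C:6](C(F)(F)F)[CH2:2]1`. What differs between the two reactions? Only the group on C6: trifluoromethyl in one member, 4-fluorophenyl in the other. That group stands directly on an atom that takes up a new bond.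

What would you expect from that? The forecaster reasoned from the structures alone that the fluorine and the methyl group would make the alkene mildly electron-rich, and that such a partner would pair best with an electrophilic dipole. It expected the trifluoromethyl group to pull the accepting orbital of the dipole down and lower the barrier. It thought the 4-fluorophenyl group would withdraw only weakly. It reasoned that conjugation should stabilise the linear aryl dipole, so bending it would need more distortion energy. It concluded that the trifluoromethyl member should have the lower barrier, and it guessed a figure for the gap as well.

Barriers are counted from the separated molecules; unless something else is named they are given in electronic energy, in the gas phase, at ωB97M-V/def2-TZVP//B3LYP-D3(BJ)/def2-SVP. The blind forecast that the trifluoromethyl member would have the lower barrier holds: the barrier in electronic energy above the separated molecules at ωB97M-V/def2-TZVP//B3LYP-D3(BJ)/def2-SVP in the gas phase for the trifluoromethyl member, 12.4 kcal/mol, is lower than that for the 4-fluorophenyl member, 14.7 kcal/mol. Now the gap: the blind forecast of 3.0 kcal/mol for the gap by which the trifluoromethyl member would lie below the other, both barriers taken in electronic energy above the separated molecules at ωB97M-V/def2-TZVP//B3LYP-D3(BJ)/def2-SVP in the gas phase, came out 0.7 kcal/mol too large, which counts as a hit. What does the swap do to the barrier, then? The barrier in electronic energy above the separated molecules at ωB97M-V/def2-TZVP//B3LYP-D3(BJ)/def2-SVP in the gas phase of the trifluoromethyl member lies 2.3 kcal/mol below that of the 4-fluorophenyl member.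

Now go to each transition state. The charges are IAO charges and the bond orders are of Wiberg's kind, in the IAO basis, at B3LYP-D3(BJ)/def2-SVP. How far has each new bond come, C6-C2 at the dipole carbon and O9-C3 at the other end? The two members are about the same in the share of its change in bond order that C6-C2 has made, the share of its change in bond order that O9-C3 has made, the charge on C2 and the charge on C3, all at the transition state. And where on the path does each transition state stand? The transition state is early in both members.

What about C6 itself, the atom that bears the group? The charge on C6 at the transition state of the 4-fluorophenyl member, 0.04 e, is more positive than that at the transition state of the trifluoromethyl member, -0.05 e. Then look at the other end of the dipole, where you find O9 with a charge of -0.33 e at the transition state of the 4-fluorophenyl member and O9 with a charge of -0.31 e at the transition state of the trifluoromethyl member.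

Where does the step end? The reaction energy in electronic energy between the separate, relaxed molecules of the two sides at ωB97M-V/def2-TZVP//B3LYP-D3(BJ)/def2-SVP in the gas phase for the 4-fluorophenyl member, -58.1 kcal/mol, is higher than that for the trifluoromethyl member, -63.7 kcal/mol. A last pair of barriers to set beside those you have seen: the barrier in electronic energy above the separated molecules at B3LYP-D3(BJ)/def2-SVP in the gas phase for the trifluoromethyl member, 7.1 kcal/mol, is lower than that for the 4-fluorophenyl member, 9.8 kcal/mol.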